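Which bonds have to be made and which have to change in `CC(=O)[C:8]#[N+:4][O-:9].C[C:2]#[C:7]C=O>>CC(=O)[c:8]1[n:4][o:9][c:2](C)[c:7]1C=O`, and how far does its barrier depend on the kind of calculation?

The step drawn here, read from left to right, is a 1,3-dipolar cycloaddition of a nitrile oxide to an alkyne.

Two new bonds have to be made, C8-C7 and O9-C2. No bond has to break outright. The rest of the change lies in the bonding inside each partner, so let us take the two molecules in turn.

The nitrile oxide is `CC(=O)[C:8]#[N+:4][O-:9]`. Its three reacting atoms form a chain: C8, N4 and O9. C8 is joined to N4 by a triple bond, N4 carries the formal positive charge, and O9, singly bonded to N4, carries the formal negative charge. This molecule has one substituent at the reacting atoms: an acetyl group on C8, bonded through its carbonyl carbon.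

The alkyne is `C[C:2]#[C:7]C=O`. Its two reacting atoms are C2 and C7, joined by a triple bond. C2 bears a methyl group and C7 bears a formyl group, so the two ends of the triple bond are different. The step as drawn pairs them one way: C8 meets C7, the carbon with the formyl group, and O9 meets C2, the carbon with the methyl group.

At the saddle point the reacting atoms form a ring of five atoms.

The product, `CC(=O)[c:8]1[n:4][o:9][c:2](C)[c:7]1C=O`, has a new five-membered ring of C8, N4, O9, C2 and C7, closed by the two new bonds. The ring carries the acetyl group on C8, the formyl group on C7 and the methyl group on C2, while N4 and O9 bear no substituent. C8-N4 and C7-C2, drawn triple in the starting molecules, are now ring bonds, and the formal charges on N4 and O9 are gone.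

Electronic energies in the gas phase, barriers from the separated molecules; both levels on geometries from B3LYP-D3(BJ)/def2-SVP.

This step's barrier is 13.7 kcal/mol at B3LYP/def2-SVP and 7.4 kcal/mol at B3LYP-D3(BJ)/def2-SVP: it moves by -6.3 kcal/mol.

Among the 111 steps of its class computed alike the median move is -6.8 kcal/mol; between -8.5 kcal/mol and -5.2 kcal/mol lie eight of ten: this step lies inside that span.

A next step of this class computed alike: its barrier at B3LYP/def2-SVP plus the class's median, give or take 1.7 kcal/mol, is what to expect at B3LYP-D3(BJ)/def2-SVP: it held in eight of ten or more of these steps.

For this step too the sum came within the allowance: 6.9 kcal/mol, 0.5 kcal/mol from its barrier at B3LYP-D3(BJ)/def2-SVP; without the median added the miss is 6.3 kcal/mol; this step is itself among the 111 steps counted.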